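Study note on one step, drawn as `CC(=O)[N:4]=[S@:1](C)[CH2:6][CH:3]=[CH2:2]>>CC(=O)[N:4]([CH2:2][CH:3]=[CH2:6])[S:1]C`. As drawn, from left to right, this step is a [2,3] rearrangement of an allyl sulfilimine to an N-allyl sulfenamide. The left side is a sulfilimine: S1 bears a methyl group, the allyl chain through its methylene carbon C6, and a double bond to N4, and N4 bears an acetyl group. The chain runs from C6 to C3 by a single bond, then from C3 to the terminal methylene carbon C2 by a double bond. The right side is a sulfenamide: N4 bears three groups, namely the acetyl group, S1 and the allyl chain, and S1 bears the methyl group and N4. New on the product side is C2-N4, and C6-S1 is gone. C2-C3 drops to a single bond, and C3-C6 rises to a double bond, which makes C6 the terminal methylene carbon of the product. The sulfur-nitrogen bond is drawn double on the left and single on the right. Electronic energies in the gas phase are used throughout; each reaction energy is taken between the reactant and the product, each at its lowest located minimum; the geometries come from B3LYP-D3(BJ)/def2-SVP and stay the same at both levels. At B3LYP-D3(BJ)/def2-SVP this step's reaction energy is -27.9 kcal/mol; at ωB97M-V/def2-TZVP it is -20.1 kcal/mol: a shift of +7.8 kcal/mol. Over 70 counted steps of this class, shifts run from +5.8 kcal/mol to +8.2 kcal/mol in eight cases of ten, with a median of +6.8 kcal/mol; this step, one of those counted, lies inside that span. With a further step of this class in hand, add 6.8 kcal/mol to its reaction energy at B3LYP-D3(BJ)/def2-SVP to estimate the one at ωB97M-V/def2-TZVP, usually to within 1.4 kcal/mol, that span's farthest reach from its median; it is the shift's spread that the margin measures: how near either level comes to the true value is another matter. For this step the rule yields -27.9 kcal/mol plus 6.8 kcal/mol, that is -21.1 kcal/mol; the calculation at ωB97M-V/def2-TZVP has -20.1 kcal/mol, a gap of 1.0 kcal/mol, inside the margin; without the median shift the two values lie 7.8 kcal/mol apart.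

How often such an estimate holds was counted on some computed cases of the class; for further cases it may hold less often.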